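You start from a four-membered carbon ring with a methoxy group on one carbon, a dioxolane ring on a neighbouring carbon and a ketone carbonyl in the ring between that carbon and the fourth: `CO[C:6]1=[CH:8][C:7](=O)[C@@H:5]1C1OCCO1>>CO/[C:6]([CH:8]=[C:7]=O)=[CH:5]/C1OCCO1`. The step drawn here, read from left to right, is an electrocyclic ring opening of a cyclobutenone to a vinylketene.

What sits where on that ring? Go round the reactant with me. C5 is the one saturated ring carbon: it bears a hydrogen and the dioxolane ring, a five-membered ring with two oxygens, attached through the carbon that lies between those oxygens. C5 is a stereocentre as drawn, and its two ring neighbours are C6 and C7. C7 is the carbonyl carbon of the ring ketone. C6 bears the methoxy group through its oxygen. C8 bears a single hydrogen and links C6 to C7, and the ring double bond runs between C6 and C8. The methoxy group therefore stands on one alkene carbon, and the other alkene carbon, C8, stands next to the carbonyl carbon.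

Which bond goes? C7-C5 breaks, and it is the one bond that does. What becomes of the other three ring bonds? C8-C6 drops to a single bond, C6-C5 rises to a double bond, and C7-C8 rises to a double bond.

What is new in the product? An open chain replaces the four-membered ring: C7 and C8 now form a ketene unit, and C5 is an alkene carbon bearing its hydrogen and the dioxolane ring, a stereocentre no more.

On geometries from B3LYP-D3(BJ)/def2-SVP throughout: electronic energies in the gas phase, with barriers from the reactant at its lowest located minimum. 28.8 kcal/mol at M06-2X/def2-TZVP, 29.5 kcal/mol at ωB97M-V/def2-TZVP: this step's barrier moves by +0.7 kcal/mol between the two. Among the 578 steps of its class computed alike the median move is +0.8 kcal/mol; between +0.4 kcal/mol and +1.2 kcal/mol lie eight of ten: this step lies inside that span. A next step of this class computed alike: its barrier at M06-2X/def2-TZVP plus the class's median, give or take 0.4 kcal/mol, is what to expect at ωB97M-V/def2-TZVP: it held in eight of ten or more of these steps. Held against this step: the sum, 29.6 kcal/mol, lies 0.1 kcal/mol from the barrier at ωB97M-V/def2-TZVP, 29.5 kcal/mol: inside the allowance.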